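In the step `C1CC([C@H:3]2[CH:4]=[N:8][CH2:7]2)C1>>C1CC(/[CH:3]=[CH:4]\[N:8]=[CH2:7])C1`, the reactant carries a cyclobutyl group on C3, and C3 also bears one hydrogen. C4 bears one hydrogen, and C7 is a methylene end bonded to the nitrogen N8. The drawn double bond of the reactant is C4-N8. The reactant has a ring of four atoms, three carbons and one nitrogen, and the cyclobutyl group is a second ring of four carbons attached to it.

What changes between the two sides? C3-C7 breaks. C3-C4 rises to a double bond, N8-C7 rises to a double bond, and C4-N8 drops to a single bond. The product is an open chain that runs from the cyclobutyl group through C3, C4 and N8 to C7, and the cyclobutyl group stays on C3. As drawn, from left to right, this step is a four-electron ring opening of a 1-azetine.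

The saddle point and the minima on both sides were optimised at B3LYP-D3(BJ)/def2-SVP. Every other level here is a single point on those structures. How high is the saddle point above the reactant, and where does the product lie? The level is B3LYP-D3(BJ)/def2-SVP in the gas phase and the energies are given in electronic energy, unless something else is named; a barrier is counted from the reactant at its lowest located minimum. The passage from ring to chain costs a 36.5 kcal/mol barrier in electronic energy above the reactant at its lowest located minimum at B3LYP-D3(BJ)/def2-SVP in the gas phase. For the whole step, the calculation has a reaction energy of -10.4 kcal/mol in electronic energy between the separate, relaxed molecules of the two sides at B3LYP-D3(BJ)/def2-SVP in the gas phase.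

What barrier comes out for these same structures at a second level? This single point gives a 40.7 kcal/mol barrier in electronic energy above the reactant at its lowest located minimum at M06-2X/6-31G(d)//B3LYP-D3(BJ)/def2-SVP in the gas phase. In electronic energy in the gas phase, the change from B3LYP-D3(BJ)/def2-SVP to M06-2X/6-31G(d)//B3LYP-D3(BJ)/def2-SVP raises the barrier, counted from the reactant at its lowest located minimum, by 4.2 kcal/mol. The whole step now stands at a reaction energy of -5.0 kcal/mol in electronic energy between the separate, relaxed molecules of the two sides at M06-2X/6-31G(d)//B3LYP-D3(BJ)/def2-SVP in the gas phase.

One level remains. What are its barrier and its energy for the whole step? Here the step has a 40.0 kcal/mol barrier in electronic energy above the reactant at its lowest located minimum at PBE0-D3(BJ)/def2-SVP//B3LYP-D3(BJ)/def2-SVP in the gas phase. In electronic energy in the gas phase, the change from B3LYP-D3(BJ)/def2-SVP to PBE0-D3(BJ)/def2-SVP//B3LYP-D3(BJ)/def2-SVP raises the barrier, counted from the reactant at its lowest located minimum, by 3.4 kcal/mol. For the whole step, this single point has a reaction energy of -4.9 kcal/mol in electronic energy between the separate, relaxed molecules of the two sides at PBE0-D3(BJ)/def2-SVP//B3LYP-D3(BJ)/def2-SVP in the gas phase.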